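What do the drawn structures alone tell us? In `FC(F)(F)[C:1]#[N+:6][O-:4]` the carbon C1 carries a trifluoromethyl group and is joined through N6 to the terminal oxygen O4, which bears the formal negative charge. In `C/[CH:9]=[CH:5]\Cl` the carbon C9 carries a methyl group and C5 carries a chlorine, both on the same side of the double bond. C1-C9 forms and O4-C5 forms, and the product `C[C@@H:9]1[C:1](C(F)(F)F)=[N:6][O:4][C@@H:5]1Cl` holds a ring of five atoms as drawn.

How high is the climb likely to be? The forecaster reasoned that the trifluoromethyl group would make the dipole electrophilic. It thought the alkene would be only weakly activated by its methyl group and its chlorine. With a substituent on each reacting carbon, the barrier was expected to stay near that of nitrile oxide additions to plain alkenes, perhaps slightly above. The forecaster argued that trading two pi bonds for two sigma bonds should release a great deal of energy.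

Before any number can be weighed, its convention has to be known: energies are given in electronic energy at ωB97M-V/def2-TZVP//B3LYP-D3(BJ)/def2-SVP in the gas phase, unless something else is named, and a barrier is counted from the separated molecules. For this saddle point the calculation gives a 13.9 kcal/mol barrier in electronic energy above the separated molecules at ωB97M-V/def2-TZVP//B3LYP-D3(BJ)/def2-SVP in the gas phase. On the height of the climb, the blind forecast of 12.0 kcal/mol for the barrier in electronic energy above the separated molecules at ωB97M-V/def2-TZVP//B3LYP-D3(BJ)/def2-SVP in the gas phase was 1.9 kcal/mol too low, which counts as a hit. The two sides of the step are separated by a reaction energy of -56.4 kcal/mol in electronic energy between the separate, relaxed molecules of the two sides at ωB97M-V/def2-TZVP//B3LYP-D3(BJ)/def2-SVP in the gas phase. The blind forecast of -42.0 kcal/mol for the reaction energy in electronic energy between the separate, relaxed molecules of the two sides at ωB97M-V/def2-TZVP//B3LYP-D3(BJ)/def2-SVP in the gas phase was 14.4 kcal/mol too high.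

From which starting point is the climb counted? The two partners can meet in a complex, and from there the same saddle point stands at a 17.9 kcal/mol barrier in electronic energy above the complex of the two partners at ωB97M-V/def2-TZVP//B3LYP-D3(BJ)/def2-SVP in the gas phase. At the level of the geometry itself, counted from the complex of the two partners the barrier in electronic energy at B3LYP-D3(BJ)/def2-SVP in the gas phase is 6.3 kcal/mol higher than counted from the separated molecules. One caution: in a basis of this size each partner borrows the other's basis functions once the two are close, which lowers the complex and the transition state by a few kcal/mol against the separated molecules (basis-set superposition).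

What does the choice of method do on unchanged geometries? Side by side, the barrier in electronic energy above the separated molecules in the gas phase, always with the saddle point and the minima on both sides as optimised at B3LYP-D3(BJ)/def2-SVP, comes to 8.6 kcal/mol at B3LYP-D3(BJ)/def2-SVP, 7.1 kcal/mol at B3LYP-D3(BJ)/6-31G(d), 9.3 kcal/mol at PBE0-D3(BJ)/def2-SVP and 13.9 kcal/mol at ωB97M-V/def2-TZVP. With the other basis, set against B3LYP-D3(BJ)/def2-SVP, B3LYP-D3(BJ)/6-31G(d)//B3LYP-D3(BJ)/def2-SVP lowers the barrier, counted from the separated molecules, by 1.5 kcal/mol, both in electronic energy in the gas phase. With the other functional, set against B3LYP-D3(BJ)/def2-SVP, PBE0-D3(BJ)/def2-SVP//B3LYP-D3(BJ)/def2-SVP moves the barrier, counted from the separated molecules, by 0.8 kcal/mol, which counts as about the same, both in electronic energy in the gas phase.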